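Two bonds have to be made in `[CH:8]#[N+:6][NH-:7].c1coc([C:5]#[N:2])n1>>c1coc(-[c:5]2[nH:7][n:6][cH:8][n:2]2)n1`: C8-N2 and N7-C5, and no link between atoms has to be broken. In `[CH:8]#[N+:6][NH-:7]` the chain of atoms runs C8, N6, N7: C8 carries one hydrogen and is drawn with a triple bond to N6, N6 bears a positive formal charge, and N7 bears a negative formal charge and a hydrogen. In `[N:2]#[C:5]c1ncco1` the cyano group, made up of C5 and N2, stands on a carbon of the oxazole ring. The two ends of the chain meet the two atoms of the cyano group, so a ring of five atoms closes, holding C5, N7, N6, C8 and N2. C8-N6 and N2-C5, drawn as triple bonds among the reactants, stand as ring bonds in `c1n[nH]c(-c2ncco2)n1`, and the formal charges are gone there. The step drawn here, read from left to right, is a 1,3-dipolar cycloaddition of a nitrile imine to a nitrile.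

Between these two ends lies one saddle point. How high is it, and which number deserves the name of barrier? How far does that number move from one kind of energy to the next?

A starting convention comes first: unless something else is named, an energy here is an electronic energy at ωB97M-V/def2-TZVP on geometries from B3LYP-D3(BJ)/def2-SVP in the gas phase, and a barrier is counted from the separated molecules. On that footing the saddle point has a barrier in electronic energy above the separated molecules at ωB97M-V/def2-TZVP//B3LYP-D3(BJ)/def2-SVP in the gas phase that comes to 6.7 kcal/mol. The zero-point energy is the next term to enter, and with it the step has a barrier in electronic energy with zero-point energy above the separated molecules at ωB97M-V/def2-TZVP//B3LYP-D3(BJ)/def2-SVP in the gas phase that comes to 7.9 kcal/mol. Thermal terms then lead to enthalpy, where the calculation places a barrier in enthalpy above the separated molecules at ωB97M-V/def2-TZVP//B3LYP-D3(BJ)/def2-SVP in the gas phase that comes to 7.3 kcal/mol. Going from electronic energy to enthalpy at B3LYP-D3(BJ)/def2-SVP in the gas phase moves the barrier, counted from the separated molecules, by 0.6 kcal/mol, which counts as about the same. The following kind of energy is free energy, and here the step has a barrier in free energy (harmonic, 1 atm) above the separated molecules at ωB97M-V/def2-TZVP//B3LYP-D3(BJ)/def2-SVP in the gas phase that comes to 19.3 kcal/mol. Going from electronic energy to free energy (harmonic, 1 atm) at B3LYP-D3(BJ)/def2-SVP in the gas phase raises the barrier, counted from the separated molecules, by 12.6 kcal/mol. The low modes are the next choice, and their treatment brings a barrier in free energy (low modes after Grimme, 1 atm) above the separated molecules at ωB97M-V/def2-TZVP//B3LYP-D3(BJ)/def2-SVP in the gas phase that comes to 19.7 kcal/mol.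

One choice remains open. The standard state of a free energy for a dissolved species is the fixed reference concentration to which that free energy refers, in place of a fixed reference pressure. With this choice the harmonic treatment brings a barrier in free energy (harmonic, 1 M) above the separated molecules at ωB97M-V/def2-TZVP//B3LYP-D3(BJ)/def2-SVP in the gas phase that comes to 17.4 kcal/mol. The treatment of the low modes, under the same standard state, brings a barrier in free energy (low modes after Grimme, 1 M) above the separated molecules at ωB97M-V/def2-TZVP//B3LYP-D3(BJ)/def2-SVP in the gas phase that comes to 17.8 kcal/mol.

Where does the step lead? The step has a -87.5 kcal/mol reaction energy in electronic energy between the minima at the two ends of the path at ωB97M-V/def2-TZVP//B3LYP-D3(BJ)/def2-SVP in the gas phase. It also has a -82.9 kcal/mol reaction energy in electronic energy between the minima at the two ends of the path at B3LYP-D3(BJ)/def2-SVP in the gas phase.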